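Question: for the step `CC(C)c1cc[n:7]cc1.C=C[CH2:9][Cl:6]>>C=C[CH2:9][n+:7]1ccc(C(C)C)cc1.[Cl-:6]`, what is the barrier, and what does the quoted number depend on?

N7 is the ring nitrogen of a pyridine ring, and the isopropyl group stands on the ring carbon para to it. C9 is a methylene carbon that carries Cl6 and has a vinyl group as its other neighbour. N7-C9 forms and C9-Cl6 breaks in the same step, so the two neutral molecules on the left become a cation and a chloride anion on the right. As drawn, from left to right, this step is a Menshutkin-type alkylation of an azine at nitrogen by an alkyl halide.

From these structures one would expect a favourable substrate. The forecaster judged C9 to be a primary carbon open to the incoming nitrogen. The vinyl group should lower the barrier relative to a saturated primary halide, through conjugation with the bonds being made and broken. Chloride would be a moderate leaving group, so the barrier should stay above that of a bromide or an iodide. The isopropyl group should raise the energy of the nitrogen lone pair a little and make the pyridine somewhat more nucleophilic. The forecaster reasoned that the polar continuum would stabilise the developing ions. It expected the same group to stabilise the positive charge on the ring, and it thought that solvation of the separate ions would compensate much of the cost of heterolysis. The barrier should come out somewhat below that of an unactivated alkyl chloride, and the products should lie below the separated reactants.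

How high is the barrier, then? A single number needs its conventions stated. Unless something else is named, an energy here is an electronic energy at ωB97M-V/def2-TZVP on geometries from B3LYP-D3(BJ)/ma-def2-SVP (with p functions on hydrogen) in a conductor-like polarizable continuum model of acetonitrile, and a barrier is counted from the separated molecules; the geometries were optimised in that medium too. On that footing the calculation gives a barrier of 16.6 kcal/mol in electronic energy above the separated molecules at ωB97M-V/def2-TZVP//B3LYP-D3(BJ)/ma-def2-SVP (with p functions on hydrogen) in a conductor-like polarizable continuum model of acetonitrile. The blind forecast of 20.0 kcal/mol for the barrier in electronic energy above the separated molecules at ωB97M-V/def2-TZVP//B3LYP-D3(BJ)/ma-def2-SVP (with p functions on hydrogen) in a conductor-like polarizable continuum model of acetonitrile came out 3.4 kcal/mol too high.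

The same saddle point carries other numbers once its energy is evaluated by other methods on unchanged structures. Keeping the structures of the saddle point and of the minima on both sides as B3LYP-D3(BJ)/ma-def2-SVP (with p functions on hydrogen) gave them, the barrier in electronic energy above the separated molecules in a conductor-like polarizable continuum model of acetonitrile is 7.7 kcal/mol at B3LYP-D3(BJ)/ma-def2-SVP (with p functions on hydrogen), 10.5 kcal/mol at B3LYP-D3(BJ)/def2-TZVP, 14.4 kcal/mol at PBE0-D3(BJ)/def2-TZVP, 16.4 kcal/mol at ωB97X-D/def2-TZVP and 16.6 kcal/mol at ωB97M-V/def2-TZVP.

The medium is the last thing varied here, and three continua can be set side by side. Going from the gas phase to a conductor-like polarizable continuum model of acetonitrile at B3LYP-D3(BJ)/ma-def2-SVP (with p functions on hydrogen), both on the geometries optimised in a conductor-like polarizable continuum model of acetonitrile, in electronic energy, lowers the barrier, counted from the separated molecules, by 6.9 kcal/mol. For a second medium, going from the gas phase to a conductor-like polarizable continuum model of dichloromethane at B3LYP-D3(BJ)/ma-def2-SVP (with p functions on hydrogen), both on the geometries optimised in a conductor-like polarizable continuum model of acetonitrile, in electronic energy, lowers the barrier, counted from the separated molecules, by 6.1 kcal/mol. For a third, going from the gas phase to a conductor-like polarizable continuum model of water at B3LYP-D3(BJ)/ma-def2-SVP (with p functions on hydrogen), both on the geometries optimised in a conductor-like polarizable continuum model of acetonitrile, in electronic energy, lowers the barrier, counted from the separated molecules, by 7.0 kcal/mol.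

That leaves the question of where the step leads. The step has a reaction energy of -17.8 kcal/mol in electronic energy between the minima at the two ends of the path at ωB97M-V/def2-TZVP//B3LYP-D3(BJ)/ma-def2-SVP (with p functions on hydrogen) in a conductor-like polarizable continuum model of acetonitrile. The path shows a reaction energy of -25.7 kcal/mol in electronic energy between the minima at the two ends of the path at B3LYP-D3(BJ)/ma-def2-SVP (with p functions on hydrogen) in a conductor-like polarizable continuum model of acetonitrile. The calculation finds a reaction energy of -13.5 kcal/mol in electronic energy between the separate, relaxed molecules of the two sides at ωB97M-V/def2-TZVP//B3LYP-D3(BJ)/ma-def2-SVP (with p functions on hydrogen) in a conductor-like polarizable continuum model of acetonitrile. The blind forecast of -4.0 kcal/mol for the reaction energy in electronic energy between the separate, relaxed molecules of the two sides at ωB97M-V/def2-TZVP//B3LYP-D3(BJ)/ma-def2-SVP (with p functions on hydrogen) in a conductor-like polarizable continuum model of acetonitrile came out 9.5 kcal/mol too high.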